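One step to work through: `[C@@H]1([C@H]2NCC[C@](C1)([N:7]1CCCC1)C[C@H]2c1ccccc1)c1ccccc1.[CH2:1]([Cl:4])C(NC)=O>>C1[C@]2([N+:7]3([CH2:1]C(NC)=O)CCCC3)C[C@@H](c3ccccc3)[C@@H](NCC2)[C@@H]1c1ccccc1.[Cl-:4]`. What happens here is a displacement of halide from an alkyl halide by a tertiary amine.

The forecaster pictured the lone pair of N7 attacking C1 from behind. It reasoned that two neutral molecules would have to make an ion pair with nothing around to help. That should raise the barrier. The forecaster argued that the amide carbonyl beside C1 would ease the attack. It thought the large amine would help to carry the positive charge. The forecaster judged that a nitrogen on a fully substituted carbon would resist close approach. That resistance should cost some energy. It reasoned that bringing two molecules together would add a free-energy price of its own. It weighed these costs and gains into a single barrier. The forecaster reasoned that the need to separate charge would stretch C1-Cl4 well beyond its normal length. It expected N7-C1 to stay a little long, with an eager C1 and a reluctant N7.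

I note those reasons and go back to the drawing. N7 sits in a five-membered ring and carries three carbons. C1 is the methylene carbon of the chloroacetamide, between the amide carbonyl and Cl4. Two bonds change. N7-C1 forms. C1-Cl4 breaks. In the product N7 carries a formal positive charge, and Cl4 stands alone as chloride.

Now I leave the forecast and take the numbers. The energies and structures stem from OrbMol v2 (a neural network potential). The measure is gas-phase free energy (1 atm, 298 K, Grimme's treatment of low modes), from the separated molecules, unless noted.

How high is the climb? The computation shows a barrier that comes to 39.1 kcal/mol. The blind forecast of 31.0 kcal/mol for the barrier lay 8.1 kcal/mol too low. One starting conformer lies behind the barrier.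

Next, the geometry of the saddle point. Charges and Wiberg bond orders were computed with GFN2-xTB. I check the three reacting atoms, and the saddle point has N7-C1-Cl4 at 166° at the transition state. Now the two bonds in the same picture. I note N7-C1 with a bond order of 0.39 at the saddle point and C1-Cl4 with a bond order of 0.46.

Lengths are my last question, and I take the breaking bond now. In the reactant I find C1-Cl4 measuring 1.79 Å at the reactant end. The saddle point has C1-Cl4 of length 2.35 Å in the transition state. The guess of 2.40 Å for C1-Cl4 proved 0.05 Å too long.

The forming bond gets the same two pictures. The product has N7-C1 measuring 1.52 Å in the path's last minimum. The saddle point has N7-C1 of length 2.03 Å at the saddle. The guess of 2.00 Å for N7-C1 lay 0.03 Å too short. The potential imitates ωB97M-V with def2-TZVPD.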